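All four paths begin from the same pair of molecules, the diene `C/[CH:1]=[CH:5]/[CH:4]=[CH2:9]` and the ketone `CC(C)C(=O)[CH:6]=[CH2:7]`. One of the four is drawn in full as `C/[CH:1]=[CH:5]/[CH:4]=[CH2:9].CC(C)C(=O)[CH:6]=[CH2:7]>>CC(C)C(=O)[C@H:6]1[CH2:9][CH:4]=[CH:5][C@@H:1](C)[CH2:7]1`. The diene carries a methyl group on C1, and the ketone carries its carbonyl group on C6. On every path the diene ends, C1 and C9, each form a new bond to one of the carbons C6 and C7, so a ring of six atoms closes. In the same step C4-C5 rises to a double bond; C9-C4, C5-C1 and C6-C7 each drops to a single bond.

The paths part over which ends meet. On the two meta paths the new bonds are C9-C6 and C1-C7, and C7 stands between C1 and C6 in the ring. On the two ortho paths the new bonds are C9-C7 and C1-C6, and C1 and C6 are joined directly. Each pairing divides again into an endo and an exo path. All four transition states are s-cis: the oxygen of the carbonyl group on C6 lies on the same side of its bond to C6 as the double bond between C6 and C7. The endo meta path leads to `CC(C)C(=O)[C@H]1CC=C[C@@H](C)C1`, the exo ortho path to `CC(C)C(=O)[C@@H]1CCC=C[C@H]1C`, the endo ortho path to `CC(C)C(=O)[C@H]1CCC=C[C@H]1C` and the exo meta path to `CC(C)C(=O)[C@H]1CC=C[C@H](C)C1`. How far has each new bond come at each transition state? How high is each barrier, and how far apart do the four lie?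

Bond orders are Wiberg bond orders in the IAO basis, at B3LYP-D3(BJ)/def2-SVP. The saddle point of the endo meta path shows lengths of 2.45 Å for C9-C6 and 2.09 Å for C1-C7 at the transition state of the endo meta path, and the two forming bonds have made 35% of their change in bond order on average. Unless the sentence names something else, read every energy as electronic energy at ωB97M-V/def2-TZVP on geometries from B3LYP-D3(BJ)/def2-SVP in the gas phase and every barrier as measured from the separated molecules. This path has a 15.5 kcal/mol barrier in electronic energy above the separated molecules at ωB97M-V/def2-TZVP//B3LYP-D3(BJ)/def2-SVP in the gas phase on the endo meta path. For the whole step the calculation places a reaction energy of -45.3 kcal/mol in electronic energy between the separate, relaxed molecules of the two sides at ωB97M-V/def2-TZVP//B3LYP-D3(BJ)/def2-SVP in the gas phase on the endo meta path.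

The exo ortho saddle point has lengths of 2.01 Å for C9-C7 and 2.63 Å for C1-C6 at the transition state of the exo ortho path, and the two forming bonds have made 36% of their change in bond order on average. This path shows a 16.1 kcal/mol barrier in electronic energy above the separated molecules at ωB97M-V/def2-TZVP//B3LYP-D3(BJ)/def2-SVP in the gas phase on the exo ortho path. Its whole step comes to a reaction energy of -45.9 kcal/mol in electronic energy between the separate, relaxed molecules of the two sides at ωB97M-V/def2-TZVP//B3LYP-D3(BJ)/def2-SVP in the gas phase on the exo ortho path.

The endo ortho saddle point has lengths of 2.02 Å for C9-C7 and 2.62 Å for C1-C6 at the transition state of the endo ortho path, and the two forming bonds have made 35% of their change in bond order on average. This path has a 15.0 kcal/mol barrier in electronic energy above the separated molecules at ωB97M-V/def2-TZVP//B3LYP-D3(BJ)/def2-SVP in the gas phase on the endo ortho path. Its whole step comes to a reaction energy of -44.4 kcal/mol in electronic energy between the separate, relaxed molecules of the two sides at ωB97M-V/def2-TZVP//B3LYP-D3(BJ)/def2-SVP in the gas phase on the endo ortho path.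

The exo meta saddle point has lengths of 2.44 Å for C9-C6 and 2.10 Å for C1-C7 at the transition state of the exo meta path, and the two forming bonds have made 35% of their change in bond order on average. This path shows a 16.3 kcal/mol barrier in electronic energy above the separated molecules at ωB97M-V/def2-TZVP//B3LYP-D3(BJ)/def2-SVP in the gas phase on the exo meta path. Its whole step comes to a reaction energy of -45.0 kcal/mol in electronic energy between the separate, relaxed molecules of the two sides at ωB97M-V/def2-TZVP//B3LYP-D3(BJ)/def2-SVP in the gas phase on the exo meta path.

Now the four barriers side by side. They span a range of 1.3 kcal/mol between the lowest and the highest value of the barrier in electronic energy above the separated molecules at ωB97M-V/def2-TZVP//B3LYP-D3(BJ)/def2-SVP in the gas phase in the series. For the two endo paths, the barrier in electronic energy above the separated molecules at ωB97M-V/def2-TZVP//B3LYP-D3(BJ)/def2-SVP in the gas phase of the endo ortho path and that of the endo meta path lie 0.5 kcal/mol apart, which counts as about the same. The endo ortho path and the endo meta path lie too close to name a winner. Within the ortho pairing, the barrier in electronic energy above the separated molecules at ωB97M-V/def2-TZVP//B3LYP-D3(BJ)/def2-SVP in the gas phase on the endo ortho path, 15.0 kcal/mol, is lower than that on the exo ortho path, 16.1 kcal/mol. Within the meta pairing, the barrier in electronic energy above the separated molecules at ωB97M-V/def2-TZVP//B3LYP-D3(BJ)/def2-SVP in the gas phase on the endo meta path, 15.5 kcal/mol, and that on the exo meta path, 16.3 kcal/mol, are about the same. Across pairing and shape at once, the barrier in electronic energy above the separated molecules at ωB97M-V/def2-TZVP//B3LYP-D3(BJ)/def2-SVP in the gas phase on the endo ortho path, 15.0 kcal/mol, is lower than that on the exo meta path, 16.3 kcal/mol.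

Which new bond has come further at each saddle point? C1-C7 is further along than C9-C6 at the transition state of the endo meta path, and at the transition state of the exo ortho path, C9-C7 is further along than C1-C6. Likewise, C9-C7 is further along than C1-C6 at the transition state of the endo ortho path, and at the transition state of the exo meta path, C1-C7 is further along than C9-C6. How evenly do the two bonds develop? In rising order of the synchronicity at the transition state: the endo ortho path, 0.60, and the exo ortho path, 0.63, about the same; the endo meta path, 0.74, and the exo meta path, 0.78, about the same. As for the position along the reaction coordinate, the transition state is early in all four paths.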